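The cyanomethyl member: `CS[C:2](=[S:1])[O:5][CH2:6][CH2:8]CC#N>>CS[C:2]([SH:1])=[O:5].N#CC[CH:8]=[CH2:6]`. The 4-pyridyl member: `CS[C:2](=[S:1])[O:5][CH2:6][CH2:8]c1ccncc1>>CS[C:2]([SH:1])=[O:5].c1cc([CH:8]=[CH2:6])ccn1`. Taken from left to right as drawn, the one reaction is a Chugaev elimination and so is the other.

One change separates the two: the group on C8 is a cyanomethyl group in the cyanomethyl member and a 4-pyridyl group in the 4-pyridyl member. Left-hand side of each reaction: one molecule, in which C2 carries S1 by a double bond and O5 by a single bond, O5 is bonded to C6, C6 to C8, and H8 stands on C8. Right-hand side of each: two molecules, one holding C2, S1, O5 and H8, the other holding C6, C8 and the varied group.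

Bond changes, the same for both members: H8-S1 is a new bond; H8-C8 and C6-O5 are lost. C8-C6 rises to a double bond, O5-C2 rises to a double bond, and C2-S1 drops to a single bond.

Where the varied group stands: directly on C8, an atom whose bonds change, on both sides of both reactions. The cyanomethyl group is bonded to C8 through its methylene carbon, and the cyano group stands one atom further off. The 4-pyridyl group is bonded to C8 through a ring carbon, with the ring nitrogen opposite that carbon in the six-membered ring.

What is compared throughout is the electronic reaction energy at B3LYP-D3(BJ)/def2-SVP; the same structures, those optimised in the gas phase, are used in both media; right-hand side less left-hand side, taken between the separate, relaxed molecules of the two sides: that is either member's reaction energy; which member has the lower, that is the more negative, reaction energy is said only for differences above 1.0 kcal/mol. The cyanomethyl member's reaction energy in the gas phase amounts to 16.0 kcal/mol, the 4-pyridyl member's to 12.2 kcal/mol: a difference of 3.8 kcal/mol, and the 4-pyridyl member lies lower. In a conductor-like polarizable continuum model of acetonitrile the reaction energy of the cyanomethyl member is 15.6 kcal/mol and that of the 4-pyridyl member 12.0 kcal/mol; the two differ by 3.6 kcal/mol, with the 4-pyridyl member the lower. The difference, the 4-pyridyl member's reaction energy less the cyanomethyl member's, is itself a reaction energy: that of a formal exchange, the 4-pyridyl member's reaction run forwards and the cyanomethyl member's run backwards. The shifts from the gas phase to the conductor-like model of acetonitrile are -0.4 kcal/mol (the cyanomethyl member) and -0.2 kcal/mol (the 4-pyridyl member); that takes the difference from -3.8 kcal/mol to -3.6 kcal/mol: a change of 0.2 kcal/mol. For 75 pairs from 92 reactions of the class, one reaction energy shifts by 0.9 kcal/mol and a pair's difference by 0.5 kcal/mol (median sizes); in eight pairs out of ten the difference changes by 1.0 kcal/mol at most; 61 pairs can be ranked in the gas phase, and in the conductor-like model of acetonitrile the ranking is unchanged in 57, reversed in none and lost, as too close, in 4; this pair is part of that count. On a further pair from this class, no correction is applied: the difference in the gas phase is taken over in the conductor-like model of acetonitrile, and eight times out of ten that misses by 1.0 kcal/mol or less; the lower member stays the lower in 57 of 61 pairs that can be ranked; for a single reaction energy the median shift is 0.9 kcal/mol, above the difference's 0.5 kcal/mol yet under two times that; whether the continuum model is right in itself, these counts do not say. This pair: a change of 0.2 kcal/mol in the difference, within the 1.0 kcal/mol that covers eight pairs in ten; the 4-pyridyl member stays the lower member, in the gas phase and in the conductor-like model of acetonitrile.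

How often such an estimate holds was counted on some computed cases of the class; for further cases it may hold less often.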